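Question: for the rearrangement `CCC/[CH:6]=[CH:5]/[O:7][CH2:9][CH:1]=[CH2:4]>>CCC[C@@H:6]([CH2:4][CH:1]=[CH2:9])[CH:5]=[O:7]`, where along the path do the bonds change, where does the transition state lie, and how high is the barrier?

Start with the reactant as drawn, `CCC/[CH:6]=[CH:5]/[O:7][CH2:9][CH:1]=[CH2:4]`. O7 is an ether oxygen between two unsaturated arms. On one side it carries C5, which is doubly bonded to C6, and C6 bears a propyl chain. On the other side it carries the methylene C9, which is joined to C1, and C1 is doubly bonded to the terminal methylene C4. In the product `CCC[C@@H:6]([CH2:4][CH:1]=[CH2:9])[CH:5]=[O:7]`, C6 is a stereocentre with the propyl chain, an aldehyde group and an allyl group on it. Reading one structure against the other, C6-C4 forms and O7-C9 breaks. C5-O7 rises to a double bond and C9-C1 rises to a double bond. C6-C5 drops to a single bond and C1-C4 drops to a single bond. The reacting atoms form a ring of six atoms at the transition state, and its shape is a chair.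

What would one expect from the structures alone? The forecaster reasoned that the six atoms make up a cyclic array in which all the changes should happen in a single stage, with no intermediate. It reasoned that a strong carbonyl group replaces a carbon-carbon double bond, so the reaction should release energy. On balance the forecaster expected a central transition state, with both bond changes partly developed there. It mistakenly thought that oxygen would stabilise positive character growing on the allyl fragment (the departing oxygen instead stabilises negative character on its own, enolate-like fragment), and it inferred that the carbon-oxygen bond would weaken while the new carbon-carbon bond was still long. The forecaster therefore expected O7-C9 to change before C6-C4. For the barrier, it argued from what the unsubstituted parent should demand, and it expected the alkyl group on the enol carbon to add a marginal amount.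

Now the path itself, with two conventions laid down beforehand. On energies: unless something else is named, an energy here is an electronic energy at B3LYP-D3(BJ)/def2-SVP in the gas phase, and a barrier is counted from the minimum at the reactant end of the path. On bonding: by bond order is meant the Wiberg bond order in the IAO basis, by charge the IAO charge.

Look at the two ends of the six-atom array near the start of the stretch: 4% into the stretch of the path in which the bonds change, the electronic energy at B3LYP-D3(BJ)/def2-SVP in the gas phase stands at 12.7 kcal/mol above the minimum at the reactant end of the path; C6-C4 is 2.66 Å long (bond order 0.05), O7-C9 is 1.48 Å long (0.88). The next thing to ask is where the top of the path stands. In the calculation, the transition state lies at 40% of the stretch of the path in which the bonds change, and at the transition state, O7-C9 is further along than C6-C4. As to its position, the blind forecast that the transition state would be central holds: judged by how far the bond changes have come, the transition state is central. The two single bonds can be followed separately: O7-C9 is half changed at 38% of the stretch of the path in which the bonds change, while C6-C4 is half changed at 55% of that stretch. Turning to the sequence: the blind forecast that O7-C9 would change before C6-C4 along the path has the numbers leaning in its favour: they put O7-C9 ahead, though not by enough on every measure for a firm call.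

Beyond the top, watch the same two distances at the product end of the stretch: 100% into the stretch of the path in which the bonds change, the electronic energy at B3LYP-D3(BJ)/def2-SVP in the gas phase stands at 3.6 kcal/mol below the minimum at the reactant end of the path; C6-C4 is 1.65 Å long (bond order 0.91), O7-C9 is 2.47 Å long (0.03). The blind forecast that the path would run in one stage holds: along the path the bonds change in one stage.

How high is the top? The path's own level yields a 25.2 kcal/mol barrier in electronic energy above the minimum at the reactant end of the path at B3LYP-D3(BJ)/def2-SVP in the gas phase. Single-point energies on the same geometries give a 30.3 kcal/mol barrier in electronic energy above the minimum at the reactant end of the path at ωB97M-V/def2-TZVP//B3LYP-D3(BJ)/def2-SVP in the gas phase. For the height of the climb, the blind forecast of 29.0 kcal/mol for the barrier in electronic energy above the minimum at the reactant end of the path at B3LYP-D3(BJ)/def2-SVP in the gas phase came out 3.8 kcal/mol too high.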